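The forecaster reasoned at once that a chain of three nitrogens with a formal negative charge at one end would be the thing to watch. The step on the page is `CC[N-:8]/[N+:5](C)=[N:9]/C.C[C:7]#[CH:2]>>CC[N:8]1[N:5](C)[N:9](C)[CH:2]=[C:7]1C`. The step drawn here, read from left to right, is a 1,3-dipolar cycloaddition of an azimine to an alkyne. Partner A is `CC[N-:8]/[N+:5](C)=[N:9]/C`, which bears N5, N8 and N9, and partner B is `[CH:2]#[C:7]C`, which bears C2 and C7. Reading the drawing atom by atom, N5 stands in the middle of the chain and carries a methyl group, N8 at one end carries an ethyl group, and N9 at the other end carries a methyl group. On the alkyne, C2 carries the hydrogen and C7 carries the methyl group. Two new bonds form, N9-C2 and N8-C7, and the product is a five-membered ring with the three nitrogens side by side. C2 and C7 stay joined in that ring by a double bond, where the alkyne had a triple bond, and the N9-N5 double bond becomes a single bond.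

The forecaster reasoned that N8 would be the stronger nucleophile of the two ends and would attack C7. It expected the negative charge growing on the alkyne to settle on C2. The forecaster concluded that N8-C7 should be the shorter of the two new bonds at the saddle point, and that N9-C2 would stay longer. The forecaster argued that a charge-separated partner A would turn into a neutral ring with a strong release of energy, and that the transition state should come early on the path. The forecaster judged partner B a weak reactant, and it reasoned that this would weigh on the barrier above the complex.

Now to the calculation. The level is ωB97M-V/def2-TZVP//B3LYP-D3(BJ)/def2-SVP in the gas phase and the energies are given in electronic energy, unless something else is named; a barrier is counted from the complex of the two partners. How high is the climb? The barrier in electronic energy above the complex of the two partners in the gas phase, always with the saddle point and the minima on both sides as optimised at B3LYP-D3(BJ)/def2-SVP, comes to 17.1 kcal/mol at B3LYP-D3(BJ)/def2-SVP, 17.7 kcal/mol at M06-2X/6-31G(d), 15.7 kcal/mol at PBE0-D3(BJ)/def2-SVP, 17.3 kcal/mol at PBE0-D3(BJ)/def2-TZVP and 20.0 kcal/mol at ωB97M-V/def2-TZVP. The blind forecast of 16.0 kcal/mol for the barrier in electronic energy above the complex of the two partners at ωB97M-V/def2-TZVP//B3LYP-D3(BJ)/def2-SVP in the gas phase was 4.0 kcal/mol too low.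

What does it cost to get the two molecules into shape? The electronic distortion energy of partner A at B3LYP-D3(BJ)/def2-SVP in the gas phase, 23.4 kcal/mol, is larger than that of partner B, 10.3 kcal/mol. Working the other way at the saddle point is an electronic interaction energy of -10.0 kcal/mol between the two distorted partners at the transition state at B3LYP-D3(BJ)/def2-SVP in the gas phase. The orbital ladder starts with the HOMO of partner A at -5.3 eV at B3LYP-D3(BJ)/def2-SVP and the LUMO of partner A at -0.7 eV at B3LYP-D3(BJ)/def2-SVP. Next to them stand the HOMO of partner B at -7.3 eV at B3LYP-D3(BJ)/def2-SVP and the LUMO of partner B at 1.3 eV at B3LYP-D3(BJ)/def2-SVP. The gap from the HOMO of partner A to the LUMO of partner B at B3LYP-D3(BJ)/def2-SVP, 6.6 eV, and the gap from the HOMO of partner B to the LUMO of partner A at B3LYP-D3(BJ)/def2-SVP, 6.6 eV, are about the same.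

Anyone planning a run asks about the solvent next. Going from the gas phase to the SMD (solvation model based on density) continuum model of acetonitrile at B3LYP-D3(BJ)/def2-SVP, in electronic energy, moves the barrier, counted from the separated molecules, by 0.8 kcal/mol, which counts as about the same. Going from the gas phase to the SMD (solvation model based on density) continuum model of toluene at B3LYP-D3(BJ)/def2-SVP, in electronic energy, moves the barrier, counted from the separated molecules, by 0.0 kcal/mol, which counts as about the same. Past the saddle point lies the ring, and the whole step comes with a -47.8 kcal/mol reaction energy in electronic energy between the minima at the two ends of the path at ωB97M-V/def2-TZVP//B3LYP-D3(BJ)/def2-SVP in the gas phase.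

Now the geometry of the saddle point, where the reacting atoms form a ring of five atoms. The path runs in one stage. The optimised structure has N9-C2 measuring 2.09 Å at the transition state, and the forecast of 2.40 Å for N9-C2 was 0.31 Å too long. For the other new bond the calculation has N8-C7 measuring 2.25 Å. The forecast of 2.20 Å for N8-C7 was 0.05 Å too short, which counts as a hit. But the forecast that N8-C7 would be shorter than N9-C2 at the saddle point does not hold. The finished ring has N9-C2 measuring 1.42 Å at the product end of the path and N8-C7 measuring 1.42 Å.

How far have the bonds come at the saddle point? By bond order is meant the Wiberg bond order in the IAO basis, by charge the IAO charge, at B3LYP-D3(BJ)/def2-SVP. The two new links show an N9-C2 bond order of 0.35 at the transition state and an N8-C7 bond order of 0.29. The bonds already in place stand at an N9-N5 bond order of 1.30, an N8-N5 bond order of 1.31 and a C2-C7 bond order of 2.49. N9-C2 has made 33% of its change in bond order, and N8-C7 has made 27% of its change in bond order. The two forming bonds have made 30% of their change in bond order on average, with a synchronicity of 0.90 at the transition state. The blind forecast that the transition state would be early holds: the saddle point is early.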